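You start with the groups, and you can read them straight off the drawing: `[N-:4]=[N+:8]=[O:5].CN(C)C(=O)[C:1](C)=[CH2:3]>>CN(C)C(=O)[C@:1]1(C)[O:5][N:8]=[N:4][CH2:3]1`. On the alkene, C1 carries a methyl group and a dimethylamide group, attached through its carbonyl carbon, while C3 is a methylene end with two hydrogens. The step drawn here, read from left to right, is a 1,3-dipolar cycloaddition of nitrous oxide to an alkene. What does the other partner look like? It is an open chain of three atoms, with a formal negative charge on the terminal N4, a formal positive charge on the middle atom N8, and O5 at the far end, double-bonded to N8.

What do you find on the product side? You find one neutral molecule, a five-membered ring that runs C1, O5, N8, N4, C3 and back to C1. Which bonds are new? O5-C1 forms and N4-C3 forms, one at each end of the three-atom chain. And what is gone? As drawn, no atom leaves its partner: C1-C3 drops to a single bond, and O5-N8 drops to a single bond. The one double bond in the ring joins N4 and N8, and the formal charges have vanished from the drawing. C1 now bears four different groups: O5, C3, the methyl group and the amide carbonyl carbon.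

Reaction energies are differences between the separate, relaxed molecules of the two sides; the geometries come from B3LYP-D3(BJ)/def2-SVP and stay the same at both levels; the energies are electronic, in the gas phase. The reaction energy of this step is -10.9 kcal/mol at M06-2X/def2-TZVP, -13.0 kcal/mol at ωB97M-V/def2-TZVP, a shift of -2.1 kcal/mol. For this class (284 counted steps), the median shift is -2.3 kcal/mol, with eight of ten between -2.9 kcal/mol and -1.8 kcal/mol; this step is among those counted and lies inside that span. For a further step in this class, the class's rule gives that step's reaction energy at ωB97M-V/def2-TZVP as the one at M06-2X/def2-TZVP less 2.3 kcal/mol, give or take 0.6 kcal/mol, that span's farthest reach from its median; the margin is on the shift between the two levels alone, not on how accurate either level is. Worked on this step, -10.9 kcal/mol less 2.3 kcal/mol makes -13.2 kcal/mol, against -13.0 kcal/mol at ωB97M-V/def2-TZVP, a gap of 0.2 kcal/mol, inside the margin; without the median shift the two values lie 2.1 kcal/mol apart.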